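I begin with what sits on the reacting atoms in `C[OH:1].C=C[C:5](=O)[C:3](=C)C>>C=C[CH:5]=O.C=[C:3](C)[O:1]C`. O1 bears a methyl group and H1. C3 bears a methyl group and a methylene end, and it is bonded to C5. C5 carries the carbonyl oxygen and a vinyl group. On the right side, O1 sits on C3 and the former H1 sits on C5. I commit to the bookkeeping. Two bonds form: C5-H1 and C3-O1. Two bonds break: O1-H1 and C3-C5. The reacting atoms O1, H1, C5 and C3 make a ring of four atoms at the transition state.

What would one expect from the structures alone? The forecaster reasoned that C3 would be electron-poor through its link to the carbonyl, mistaking it for the alkene's electrophilic carbon, which in an enone is the β carbon, here the methylene end. From that mistaken premise it reasoned that an oxygen lone pair could begin to bond to C3 with the carbonyl absorbing the electron density, though the carbonyl can do so by conjugation only when a β carbon is attacked. The forecaster concluded that C3-O1 would form ahead of the hydrogen transfer to C5. The hydrogen shift onto C5 was thought to be a costly hydride-like move that would come last, though calling it hydride-like is probably a mistake, since a hydroxyl hydrogen normally moves as a proton. The transition state should then be late, with C3-O1 largely formed and C3-C5 well stretched. The forecaster judged that the oxygen attack and the hydrogen transfer would differ so much in character that the path should run in two stages. It argued that the four-center geometry and the poor nucleophilicity of a neutral alcohol and the supposedly hydride-like shift would all add to the barrier.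

Now I go to the calculation. Unless something else is named, an energy here is an electronic energy at B3LYP-D3(BJ)/def2-SVP in the gas phase, and a barrier is counted from the complex of the two partners. Bond orders are Wiberg bond orders in the IAO basis.

My eye goes to C3-O1 and C3-C5. At 4% of the stretch of the path in which the bonds change the electronic energy at B3LYP-D3(BJ)/def2-SVP in the gas phase is 44.0 kcal/mol above the complex of the two partners, with C5-H1 at 2.24 Å (bond order 0.01), C3-O1 at 2.05 Å (0.12), O1-H1 at 0.96 Å (0.85), C3-C5 at 1.73 Å (0.89).

Where does the transition state lie? The transition state comes at 55% of the stretch of the path in which the bonds change. The blind forecast that the transition state would be late does not hold: judged by how far the bond changes have come at the transition state, 45% on average (under 40% early, over 60% late), the transition state is central; the per cent of the stretch says where it lies on the way, which is another measure.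

Do the four bonds change in one run or in two? The blind forecast that the path would run in two stages does not hold: along the path the bonds change in one stage.

Now the pair C3-O1 and C5-H1. The forecast that C3-O1 would change before C5-H1 along the path has the numbers leaning in its favor: they put C3-O1 ahead, though not by enough on every measure for a firm call. C3-O1 is further along than C5-H1 at the transition state.

How high is the top? The calculation arrives at a 97.0 kcal/mol barrier in electronic energy above the complex of the two partners at ωB97M-V/def2-TZVP//B3LYP-D3(BJ)/def2-SVP in the gas phase. Beside it stands a 91.6 kcal/mol barrier in electronic energy above the complex of the two partners at B3LYP-D3(BJ)/def2-SVP in the gas phase. The blind forecast of 55.0 kcal/mol for the barrier in electronic energy above the complex of the two partners at B3LYP-D3(BJ)/def2-SVP in the gas phase was 36.6 kcal/mol too low.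

Then I turn to C5-H1 and O1-H1. At 100% of the stretch of the path in which the bonds change the electronic energy at B3LYP-D3(BJ)/def2-SVP in the gas phase is 26.3 kcal/mol above the complex of the two partners, with C5-H1 at 1.10 Å (bond order 0.86), C3-O1 at 1.45 Å (0.97), O1-H1 at 1.75 Å (0.04), C3-C5 at 2.43 Å (0.04). The point at 100% of that stretch is not the path's end: its energy stands 23.2 kcal/mol above the minimum at the product end of the path. The calculation gives a 3.1 kcal/mol reaction energy in electronic energy between the minima at the two ends of the path at B3LYP-D3(BJ)/def2-SVP in the gas phase.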